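Two molecules meet in this case: the diene `FC(F)(F)[C:1]([CH:2]=[CH2:6])=[CH2:7]` and the aldehyde `Fc1ccc(C[CH:5]=[O:3])cc1`. On the diene, the trifluoromethyl group stands on C1, an internal carbon joined to the methylene end C7 and to C2, and C2 carries the other methylene end, C6. On the aldehyde, the carbon C5 is double-bonded to O3 and bears a fluorobenzyl group.

The fork lies in which diene end takes which aldehyde atom. On the two para paths, C6-C5 and C7-O3 form, as drawn for one of them in `FC(F)(F)[C:1]([CH:2]=[CH2:6])=[CH2:7].Fc1ccc(C[CH:5]=[O:3])cc1>>Fc1ccc(C[C@@H:5]2[CH2:6][CH:2]=[C:1](C(F)(F)F)[CH2:7][O:3]2)cc1`. On the two meta paths, C7-C5 and C6-O3 form, as drawn in `FC(F)(F)[C:1]([CH:2]=[CH2:6])=[CH2:7].Fc1ccc(C[CH:5]=[O:3])cc1>>Fc1ccc(C[C@@H:5]2[CH2:7][C:1](C(F)(F)F)=[CH:2][CH2:6][O:3]2)cc1`. On each path, C2-C1 rises to a double bond, while C6-C2, C1-C7 and C5-O3 each drop to a single bond. Within each pair the bonds are the same, and the paths go by the names exo and endo.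

From the structures one would expect the trifluoromethyl group on C1 to leave C7 the most electron-poor carbon of the diene. The forecaster reasoned that O3 would be the nucleophilic end of the carbonyl group and C5 its electrophilic end. It judged that pairing O3 with C7 would be the polarity-matched choice of the para paths. The forecaster expected that the meta paths would also suffer from the benzyl-bearing C5 bonding to C7, which is next to the carbon with the trifluoromethyl group. It argued that both para paths would lie below both meta paths. The forecaster reasoned that an endo benzyl group would cost contact with the diene backbone. It expected that exo would lie below endo in each pair. It expected that this penalty would be magnified on the meta side, with the endo meta path the highest of the four.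

Unless the sentence names something else, read every energy as electronic energy at ωB97M-V/def2-TZVP on geometries from B3LYP-D3(BJ)/def2-SVP in the gas phase and every barrier as measured from the separated molecules. On the ordering of the four barriers, the blind forecast that the barriers would rise in the order the exo para path, the endo para path, the exo meta path and the endo meta path does not hold: in rising order of the barrier in electronic energy above the separated molecules at ωB97M-V/def2-TZVP//B3LYP-D3(BJ)/def2-SVP in the gas phase: the endo para path, 21.7 kcal/mol; the exo para path, 23.0 kcal/mol, and the endo meta path, 23.8 kcal/mol, and the exo meta path, 24.0 kcal/mol, about the same.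

Each path passes through a transition state in which the reacting atoms form a ring of six atoms. The transition state is central in all four paths. The bond orders are of Wiberg's kind, in the IAO basis, at B3LYP-D3(BJ)/def2-SVP.

The forming bonds measure 2.09 Å for C6-C5 and 1.99 Å for C7-O3 at the transition state of the exo para path, and the two forming bonds have made 41% of their change in bond order on average. The meta regiochemistry brings 2.09 Å for C7-C5 and 1.98 Å for C6-O3 at the transition state of the endo meta path, and the two forming bonds have made 41% of their change in bond order on average. Its exo partner has 2.07 Å for C7-C5 and 2.03 Å for C6-O3 at the transition state of the exo meta path, and the two forming bonds have made 41% of their change in bond order on average. The remaining structure has 2.07 Å for C6-C5 and 1.96 Å for C7-O3 at the transition state of the endo para path, and the two forming bonds have made 43% of their change in bond order on average. As for balance between the forming bonds, the para pair has a synchronicity of 0.92 at the transition state of the exo para path and a synchronicity of 0.96 at the transition state of the endo para path. The meta pair has a synchronicity of 0.93 at the transition state of the endo meta path and a synchronicity of 0.89 at the transition state of the exo meta path.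

Across the regiochemical fork, the barrier in electronic energy above the separated molecules at ωB97M-V/def2-TZVP//B3LYP-D3(BJ)/def2-SVP in the gas phase of the endo meta path lies 2.1 kcal/mol above that of the endo para path. The second comparison of this kind is that the barrier in electronic energy above the separated molecules at ωB97M-V/def2-TZVP//B3LYP-D3(BJ)/def2-SVP in the gas phase of the exo meta path lies 2.3 kcal/mol above that of the endo para path. Within the para pair, the barrier in electronic energy above the separated molecules at ωB97M-V/def2-TZVP//B3LYP-D3(BJ)/def2-SVP in the gas phase of the endo para path lies 1.3 kcal/mol below that of the exo para path. The endo para path is favoured over the exo para path, of the paths computed.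

The overall change comes out as a reaction energy of -30.9 kcal/mol in electronic energy between the separate, relaxed molecules of the two sides at ωB97M-V/def2-TZVP//B3LYP-D3(BJ)/def2-SVP in the gas phase on the exo para path. Beside it stands a reaction energy of -31.0 kcal/mol in electronic energy between the separate, relaxed molecules of the two sides at ωB97M-V/def2-TZVP//B3LYP-D3(BJ)/def2-SVP in the gas phase on the endo para path. The meta pair has a reaction energy of -31.8 kcal/mol in electronic energy between the separate, relaxed molecules of the two sides at ωB97M-V/def2-TZVP//B3LYP-D3(BJ)/def2-SVP in the gas phase on the exo meta path. Its partner has a reaction energy of -32.0 kcal/mol in electronic energy between the separate, relaxed molecules of the two sides at ωB97M-V/def2-TZVP//B3LYP-D3(BJ)/def2-SVP in the gas phase on the endo meta path.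

The reader may set the para gap against the functional used for the geometries, which yields a barrier of 17.1 kcal/mol in electronic energy above the separated molecules at B3LYP-D3(BJ)/def2-SVP in the gas phase on the exo para path. Next to it stands a barrier of 15.2 kcal/mol in electronic energy above the separated molecules at B3LYP-D3(BJ)/def2-SVP in the gas phase on the endo para path.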